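On seeing these structures the forecaster thought of a reactive dipole of high energy. Look at them with me: `CC(=O)/[CH:7]=[N+:5](\C)[CH2-:6].C/[CH:4]=[CH:1]\OC(F)(F)F>>CC(=O)[C@@H:7]1[N:5](C)[CH2:6][C@@H:4](C)[C@H:1]1OC(F)(F)F`.

As drawn, from left to right, this step is a 1,3-dipolar cycloaddition of an azomethine ylide to an alkene. Partner A is `[CH2-:6]/[N+:5](C)=[CH:7]/C(C)=O`, which bears N5, C6 and C7, and partner B is `C/[CH:4]=[CH:1]\OC(F)(F)F`, which bears C1 and C4.

What can you read straight off the drawing? N5 carries a methyl group and stands between C6 and C7. It bears a formal positive charge, and C6 bears a formal negative one. C7 carries the acetyl group, while C6 is a bare methylene end. On the other molecule, C1 carries the trifluoromethoxy group and C4 carries the methyl group. Two bonds form, C7-C1 and C6-C4. The drawn double bonds C1-C4 and C7-N5 each drop to a single bond. The product holds a five-membered ring with one nitrogen in it.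

Now think along with the forecaster. How high should the climb be? The forecaster expected the reactivity of the dipole to keep the barrier down. What about the two partial bonds? The forecaster reasoned that the bare methylene end C6 should reach C4 with the shorter bond. It expected C7-C1 to stay longer between the acetyl and trifluoromethoxy groups. And the look of the saddle point? The forecaster judged that such partial bonds would place it midway along the path, and it concluded that the transition state would be central.

Now turn to the calculation. The path has a single stage. The transition state on this path is exo, with the acetyl carbonyl group s-cis to the drawn C7-N5 double bond.

Where do the atoms stand at that point? Start with the bond to C1: the optimised structure has C7-C1 at 2.45 Å at the transition state. The forecast of 2.38 Å for C7-C1 turned out 0.07 Å too short, which counts as a hit. The second forming bond comes to C6-C4 at 2.26 Å. The forecast of 2.20 Å for C6-C4 turned out 0.06 Å too short, which counts as a hit. Side by side, C6-C4 at the transition state, 2.26 Å, is shorter than C7-C1, 2.45 Å. For scale, the path closes with C7-C1 at 1.55 Å at the product end of the path and C6-C4 at 1.55 Å.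

How far have the bonds come? You need a measure for that, and here it is: the bond orders are of Wiberg's kind, in the IAO basis and the charges are IAO charges, at B3LYP-D3(BJ)/def2-SVP. The bond order of C7-C1 at the transition state, 0.24, is smaller than that of C6-C4, 0.33. The old framework appears in the same structure, with a C1-C4 bond order of 1.56 at the transition state and a C6-N5 bond order of 1.35. Next, look at the progress of each new bond. C7-C1 has covered 25% of the way to its product bond order, and C6-C4 has covered 34% of the way to its product bond order. On average the two forming bonds stand at 29% of their change in bond order, and the calculation gives a synchronicity of 0.85 at the transition state. The blind forecast that the transition state would be central does not hold: the saddle point is early.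

How much charge crosses between the molecules at this point? Partner A has given up 0.11 e of charge at the transition state, and partner B has taken up 0.11 e of charge at the transition state. What about the frontier orbitals? The gap from the HOMO of partner A to the LUMO of partner B at B3LYP-D3(BJ)/def2-SVP, 5.4 eV, and the gap from the HOMO of partner B to the LUMO of partner A at B3LYP-D3(BJ)/def2-SVP, 5.6 eV, are about the same.

Now for the energies. What follows is electronic energy at ωB97M-V/def2-TZVP on geometries from B3LYP-D3(BJ)/def2-SVP in the gas phase, with each barrier counted from the separated molecules, wherever nothing else is named. The whole step comes to a -61.5 kcal/mol reaction energy at ωB97M-V/def2-TZVP//B3LYP-D3(BJ)/def2-SVP in the gas phase, in electronic energy, between the separate, relaxed molecules of the two sides.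

What does reaching the saddle point cost each molecule? The electronic distortion energy of partner A at B3LYP-D3(BJ)/def2-SVP in the gas phase, 9.3 kcal/mol, and that of partner B, 8.6 kcal/mol, are about the same. Against that cost you can set an electronic interaction energy of -17.3 kcal/mol between the two distorted partners at the transition state at B3LYP-D3(BJ)/def2-SVP in the gas phase.

So how high is the climb? The calculation arrives at a 5.0 kcal/mol barrier at ωB97M-V/def2-TZVP//B3LYP-D3(BJ)/def2-SVP in the gas phase, in electronic energy, above the separated molecules. The blind forecast of 13.0 kcal/mol for the barrier in electronic energy above the separated molecules at ωB97M-V/def2-TZVP//B3LYP-D3(BJ)/def2-SVP in the gas phase turned out 8.0 kcal/mol too high.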